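The bonds to be made and broken are those of the labelled reaction `N#Cc1cccc(/[C:2](=[CH:7]/[CH:1]=[CH2:6])[CH:9]=[CH2:5])c1>>N#Cc1cccc([C:2]2=[CH:9][CH2:5][CH2:6][CH:1]=[CH:7]2)c1`. As drawn, from left to right, this step is a 6 pi electrocyclic ring closure. The reactant, `N#Cc1cccc(/[C:2](=[CH:7]/[CH:1]=[CH2:6])[CH:9]=[CH2:5])c1`, is an open-chain triene that carries one aromatic substituent. Its six reacting carbons form a single chain, in the order C6, C1, C7, C2, C9, C5. Three double bonds alternate with two single bonds along that chain: C6-C1, C7-C2 and C9-C5 are the double bonds, and C1-C7 and C2-C9 are the single ones.

The two ends of the chain, C6 and C5, are both unsubstituted methylene ends, and neither bears anything beyond its two hydrogens. C1, C7 and C9 each carry one hydrogen. C2 carries no hydrogen. It holds the aryl group, a benzene ring with a cyano group meta to the point of attachment. That group is the one substituent on the reacting atoms, and it stands on an inner carbon of the chain, with C7 and C9 as its neighbours there. The drawn geometry of the central double bond puts C1 and C9 cis across C7-C2, and the aryl group trans to C1.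

The step joins the two ends of the chain. C6-C5 forms, and it is the one new bond. No bond breaks as drawn. The remaining changes are a shift of the double bonds along the chain. C6-C1 drops to a single bond, C7-C2 drops to a single bond, and C9-C5 drops to a single bond. C1-C7 rises to a double bond, and C2-C9 rises to a double bond.

The product, `N#Cc1cccc([C:2]2=[CH:9][CH2:5][CH2:6][CH:1]=[CH:7]2)c1`, is a cyclohexadiene. Its six-membered ring runs C2, C9, C5, C6, C1, C7 and back to C2. The ring holds the double bonds C1-C7 and C2-C9, linked through the single bond C7-C2, while C5 and C6 are now neighbouring methylene carbons. The aryl group remains on C2, which is now a ring carbon of the diene. None of the bonds of the aryl group or of its cyano group stands among those that change.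

How far a bond has come means the share that it has made of its change in Wiberg bond order between the path's two ends; energies are electronic, at B3LYP-D3(BJ)/def2-SVP, in the gas phase, counted from the minimum at the reactant end of the path. The barrier comes to 19.4 kcal/mol, the reaction energy to -25.9 kcal/mol. At the saddle point C6-C5 measures 2.26 Å (bond order 0.41). 41%: so far the forming bond has come at the saddle point; over 174 steps of the class, computed alike, the median is 40%, and the middle eight tenths run from 37% to 41%: this step lies at the upper edge of that span, within a point of its end. Cut in two at their median reaction energy, -22.7 kcal/mol, these steps part so: the more downhill half has its saddle points at a median of 41%, the other half at 39%: 2 points apart, the more downhill half the further along, but step by step the tie is weak (a correlation of -0.45 between reaction energy and progress; short of -0.50): in this class the two halves do not part clearly; this step is of the more downhill half. Beside two other classes computed alike, from the most downhill on, each with its median reaction energy and the median of how far the bonds have come at its saddle points: a retro-Diels-Alder loss of dinitrogen from the bicyclic adduct of an azine and an alkene, 196 steps: -35.2 kcal/mol, 39%; this step's class, 174 steps: -22.7 kcal/mol, 40%; a 1,5-shift of an acyl group between the two oxygens of an enol ester of a 1,3-dicarbonyl compound, 73 steps: +0.3 kcal/mol, 50%. In this step's class the bonds have come within 3 points of the class's median in eight of ten or more of the steps: so much to allow for on a next step of the class.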